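The drawing is the one thing here that can be trusted without a calculation: `C1(c2ccc(cc2CC1)OCCCCN(C[C:9]#[CH:3])C)=O.c1c(C[N:8]=[N+:5]=[N-:4])ccc(c1)F>>[c:9]1([n:4][n:5][n:8]([cH:3]1)Cc1ccc(F)cc1)CN(C)CCCCOc1cc2c(cc1)C(CC2)=O`. Read left to right, the step is a cycloaddition of an azide to a terminal alkyne that gives the 1,4-triazole. What can be read off it? The substrate carries its triple bond at the end of a chain, with a hydrogen on C3 and a methylene group on C9, and that methylene group is joined to a tertiary amine. The azide has N8 on the fluorobenzyl methylene group, N5 in the middle and N4 at the open end. Two bonds form, C3-N8 and C9-N4. The product holds a new five-membered ring.

What has to be known beyond this? Two things: how high the barrier stands, and how long the two new bonds are at the transition state. The forecaster was shown the structures, the bonds that change, the method and the questions, but no number. The forecaster reasoned that the barrier would come mainly from distorting the reactants. It reasoned that the azide would have to bend away from linearity and that the alkyne would have to bend at both carbons. The forecaster expected only modest orbital interaction in return. The forecaster judged that neither partner would be strongly activated. It reasoned that the amine would be a weak inductive acceptor. It also reasoned that the methylene group would insulate the azide from the fluorinated ring. The forecaster assumed that a count in electronic energy would carry no thermal or entropic penalty. It expected contact between the large fragments to call for a small allowance.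

On the lengths, the forecaster expected a slight asymmetry. It reasoned that N4, at the open end of the azide, could approach C9 closely despite the substituent on that carbon. The forecaster expected C3-N8, with the benzyl group on N8, to be the longer of the two bonds.

What can the calculation answer? A neural network potential named OrbMol v2 produced the energies and structures. The potential mimics ωB97M-V/def2-TZVPD. Geometries and energies both carry a correction from a small network taught on like steps at the potential's target DFT level. The zero is the isolated molecules, in gas-phase electronic energy.

How high is the barrier? The computation returns a 14.7 kcal/mol barrier. The blind guess of 18.0 kcal/mol for the barrier was 3.3 kcal/mol too high. For the two sides of the drawing, the computed figure is a reaction energy that comes to -82.7 kcal/mol between the separated, relaxed molecules of both sides. One starting conformer stands behind the barrier.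

What, then, is the state of the bonds at the transition state? GFN2-xTB gave the Wiberg bond orders and the charges. Across the alkyne and the azide, the optimised structure has a bond order of 2.59 for C3-C9 at the saddle, a bond order of 1.46 for N8-N5 and a bond order of 2.09 for N5-N4. The two new bonds stand at a bond order of 0.26 for C3-N8 and a bond order of 0.25 for C9-N4. For scale, the ring of the product has a C3-N8 length of 1.35 Å at the product end of the path and C9-N4 measuring 1.36 Å at the product end of the path.

And the lengths themselves? The computed saddle point has C3-N8 of length 2.11 Å in the transition structure. The forecast of 2.20 Å for C3-N8 came out 0.09 Å too long. On the other side of the ring, the same structure has C9-N4 measuring 2.20 Å in the transition structure. The guess of 2.16 Å for C9-N4 lay 0.04 Å too short. The guess that C3-N8 would be the longer of the two bonds did not hold, as it is the shorter in this transition structure.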